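Take the bonds first, and take them straight from the drawing: `C[C@@:2]1(c2ccc(Cl)cc2)[CH:5]=[CH:1][CH2:9][S:7]1(=O)=O>>C/[C:2](c1ccc(Cl)cc1)=[CH:5]\[CH:1]=[CH2:9].O=[S:7]=O`. Two bonds break, C2-S7 and C9-S7, and both of them belong to S7. What does that leave behind? S7 departs with its two oxygens, and the five-membered ring is gone. No new bond joins atoms that were apart. The carbons only rearrange what they already share: C2-C5 rises to a double bond, C1-C9 rises to a double bond, and C5-C1 drops to a single bond. C2 keeps its methyl group and its chlorophenyl ring, and both end up on one end of the diene. The step drawn here, read from left to right, is a cheletropic loss of sulfur dioxide from a 3-sulfolene to a diene.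

What can the drawing not tell you? It cannot tell you how high the saddle point between the two sides stands, or what each level of theory says about that height. Here is how the calculation is set up. The saddle point and the minima on both sides were optimised at B3LYP-D3(BJ)/def2-SVP, and every other level you meet in this case is a single point on those geometries. What barrier does each level give, and how far does each one stand from the geometry's own level?

Barriers are counted from the reactant at its lowest located minimum; unless something else is named they are given in electronic energy, in the gas phase, at B3LYP-D3(BJ)/def2-SVP. What is the number there? You find a 17.7 kcal/mol barrier in electronic energy above the reactant at its lowest located minimum at B3LYP-D3(BJ)/def2-SVP in the gas phase. Now go through the single points by name. Change only the basis set and you have a 19.9 kcal/mol barrier in electronic energy above the reactant at its lowest located minimum at B3LYP-D3(BJ)/6-31G(d)//B3LYP-D3(BJ)/def2-SVP in the gas phase. The next level brings a new name and a new basis set, and with it comes a 26.8 kcal/mol barrier in electronic energy above the reactant at its lowest located minimum at M06-2X/6-311+G(d,p)//B3LYP-D3(BJ)/def2-SVP in the gas phase. Swap that basis set for another and you have a 29.5 kcal/mol barrier in electronic energy above the reactant at its lowest located minimum at M06-2X/def2-TZVP//B3LYP-D3(BJ)/def2-SVP in the gas phase. The last level on our way through gives a 27.5 kcal/mol barrier in electronic energy above the reactant at its lowest located minimum at ωB97X-D/6-311+G(d,p)//B3LYP-D3(BJ)/def2-SVP in the gas phase.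

What about the other end of the path, the diene and the departed sulfur dioxide? Take the levels in the same order. The geometry's own level has a reaction energy in electronic energy between the separate, relaxed molecules of the two sides at B3LYP-D3(BJ)/def2-SVP in the gas phase that comes to 6.1 kcal/mol. Change the basis set and you read a reaction energy in electronic energy between the separate, relaxed molecules of the two sides at B3LYP-D3(BJ)/6-31G(d)//B3LYP-D3(BJ)/def2-SVP in the gas phase that comes to 8.1 kcal/mol. The next level has a reaction energy in electronic energy between the separate, relaxed molecules of the two sides at M06-2X/6-311+G(d,p)//B3LYP-D3(BJ)/def2-SVP in the gas phase that comes to 11.8 kcal/mol. Its partner with the other basis set has a reaction energy in electronic energy between the separate, relaxed molecules of the two sides at M06-2X/def2-TZVP//B3LYP-D3(BJ)/def2-SVP in the gas phase that comes to 12.8 kcal/mol. The last one has a reaction energy in electronic energy between the separate, relaxed molecules of the two sides at ωB97X-D/6-311+G(d,p)//B3LYP-D3(BJ)/def2-SVP in the gas phase that comes to 9.3 kcal/mol.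

Back to the saddle point, then. How far is each barrier from the one at the geometry's own level? Begin where you began before: set against B3LYP-D3(BJ)/def2-SVP, B3LYP-D3(BJ)/6-31G(d)//B3LYP-D3(BJ)/def2-SVP raises the barrier, counted from the reactant at its lowest located minimum, by 2.3 kcal/mol, both in electronic energy in the gas phase. For the next level, set against B3LYP-D3(BJ)/def2-SVP, M06-2X/6-311+G(d,p)//B3LYP-D3(BJ)/def2-SVP raises the barrier, counted from the reactant at its lowest located minimum, by 9.1 kcal/mol, both in electronic energy in the gas phase. With the other basis set, set against B3LYP-D3(BJ)/def2-SVP, M06-2X/def2-TZVP//B3LYP-D3(BJ)/def2-SVP raises the barrier, counted from the reactant at its lowest located minimum, by 11.9 kcal/mol, both in electronic energy in the gas phase. Finally, set against B3LYP-D3(BJ)/def2-SVP, ωB97X-D/6-311+G(d,p)//B3LYP-D3(BJ)/def2-SVP raises the barrier, counted from the reactant at its lowest located minimum, by 9.9 kcal/mol, both in electronic energy in the gas phase.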